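We begin with the bonds that form and break, and we put the whole step on the board: `[Pd+:6]<-1<-2(<-[CH2:4]=[CH2:2]2)([c:3]2cc(C(=O)N[C@H]3Cc4c(nc(N)s4)CC3)[nH]c2Br)<-[P:1](C(C)C)(C(C)C)CC[P:5]1(C(C)C)C(C)C>>[Pd+:6]<-1<-2(<-[P:5](C(C)C)(CC[P:1]2(C(C)C)C(C)C)C(C)C)[CH2:2][CH2:4][c:3]21c([nH]c(c2)C(N[C@@H]1CCc2nc(N)sc2C1)=O)Br`. As drawn, C3-C4 forms, Pd6-C4 breaks, Pd6-C3 loosens, Pd6-C2 goes from a dative to a single bond and C2-C4 drops from a double to a single bond. What happens here is an insertion of an alkene into a bond between cationic palladium and an aryl carbon. Now we read what sits on the metal. The ligands on Pd6 at the start include bis(diisopropylphosphino)ethane. That chelate closes a five-membered ring through P1, P5 and their ethane bridge, and each phosphorus carries a pair of isopropyl groups. The metal also holds ethene, C2-C4, side-on, along with the pyrrole carbon C3, whose ring neighbour bears bromine. The pyrrole carries an amide on a carbon next to its nitrogen, and that amide leads to a six-membered ring fused to an aminothiazole. A neural network potential named OrbMol v2 produced both energies and geometries. At the start the alkene already lies in the plane of the other ligands, and the cost of turning it from an upright form is not counted. At the start C3 stands across Pd6 from P5, at the end C2 from P1; rearranged forms were not examined. At the end C3 still fills a site on Pd6, and the drawing gives this looser hold as an arrow.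

The forecaster saw the drawing, the kind of step, the method and a note on the starting form, and no number. The forecaster read a cationic, square-planar centre under a strongly donating chelating diphosphine, and it took the placement of the ethene to leave little reorganisation ahead of migration. It reasoned that an aryl group migrated more easily than an alkyl group, its pi system keeping contact with the metal during the shift. It judged the electron-rich pyrrole ring a good source of a migrating nucleophile, and it saw the bromine pressing against the isopropyl groups enough to unsettle the start a little. Against that, the donating phosphines made the alkene less electrophilic and held it fairly well, and the forecaster settled on a moderate barrier. It pictured a four-centre saddle point in which the ipso carbon kept bonding to the metal throughout. It then weighed the loss of a metal-alkene pi bond and a metal-aryl bond against the gain of a carbon-carbon sigma bond and a metal-alkyl bond, and it called that trade clearly downhill.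

We go to the calculation and follow each bond from the outset to the finish. What happens to the forming bond on the way up? C3-C4 goes from 2.67 Å at the outset to 2.03 Å at the top and to 1.51 Å at the finish. The guess for C3-C4 in the transition state, 2.00 Å, was 0.03 Å too short. What does the metal-aryl bond do? Pd6-C3 moves from 2.06 Å at the outset to 2.12 Å at the top. For Pd6-C3 at the saddle point the guess stood at 2.13 Å, 0.01 Å too long. On the board we add the bonds around the alkene. At the top Pd6-C4 reads 2.39 Å; it is 2.34 Å at the outset and 2.69 Å at the finish. Pd6-C2 is 2.13 Å at the top and 2.05 Å at the finish. At the outset C2-C4 is 1.36 Å, at the top 1.42 Å, at the finish 1.52 Å. We read the chelate next. At the top Pd6-P5 comes to 2.30 Å; it is 2.37 Å at the outset and 2.23 Å at the finish. Pd6-P1 comes to 2.33 Å at the top, against 2.29 Å at the outset and 2.39 Å at the finish. We move from distances to energies. OrbMol v2 approximates ωB97M-V/def2-TZVPD; a small network taught at that level on similar steps corrected its electronic energies. The whole carries one positive charge, and the counterion was left out. Gas-phase electronic energy is meant, counted from the starting minimum. We find an 8.6 kcal/mol barrier. One initial conformer stands behind the barrier. The forecast of 15.0 kcal/mol for the barrier came out 6.4 kcal/mol too high. How far down does the step run? The step ends 17.8 kcal/mol below its start. On the end minus the start the forecaster offered -15.0 kcal/mol, which is 2.8 kcal/mol too high.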